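`C/[CH:8]=[CH:1]/[CH2:6][CH2:5]/[CH:2]=[CH:9]/C(N)=O>>C[C@@H:8]([CH:1]=[CH2:6])[C@@H:9](C(N)=O)[CH:2]=[CH2:5]`

`C/[CH:8]=[CH:1]/[CH2:6][CH2:5]/[CH:2]=[CH:9]/c1ccccn1>>C[C@@H:8]([CH:1]=[CH2:6])[C@@H:9](c1ccccn1)[CH:2]=[CH2:5]`

The pair shown is made of two reactions of a single class: from left to right as drawn, a Cope rearrangement each time.

The carbamoyl member and the 2-pyridyl member share the same six labelled carbon atoms, and in both a methyl group stands on C8. On the left-hand side of each reaction stands one open chain, linked from C8 through C1, C6, C5 and C2 to C9, with carbon-carbon double bonds at C8-C1 and C2-C9 and methylene carbons at C6 and C5. On the right-hand side stands one branched molecule: C8 and C9 are neighbours, and each carries a vinyl group, with C6 as the methylene end on the C8 branch and C5 as the methylene end on the C9 branch. In both reactions, C8-C9 forms and C6-C5 breaks. C1-C6 rises to a double bond and C5-C2 rises to a double bond; C8-C1 drops to a single bond and C2-C9 drops to a single bond.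

The one group that is changed is the substituent on C9: a carbamoyl group in the carbamoyl member, and in the 2-pyridyl member a 2-pyridyl group, bound through the ring carbon beside the ring nitrogen. On each side of both reactions this group sits directly on C9, an atom whose bonds change; none of the group's own atoms is among those atoms.

What is compared throughout is the electronic reaction energy at B3LYP-D3(BJ)/def2-SVP; in the solvent model no structure is relaxed again: reactants and products stand as optimised in the gas phase; lower means more negative or less positive, and a lower member is named only where the two differ by more than 1.0 kcal/mol; one definition serves both members: right-hand side less left-hand side, taken between the reactant and the product, each at its lowest located minimum.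

In the gas phase the reaction energy of the carbamoyl member is 4.8 kcal/mol and that of the 2-pyridyl member 7.5 kcal/mol, so that the carbamoyl member lies 2.7 kcal/mol lower.

The reaction energies in a conductor-like polarizable continuum model of acetonitrile are 6.6 kcal/mol (the carbamoyl member) and 7.4 kcal/mol (the 2-pyridyl member); neither is named as the lower, since 0.8 kcal/mol is too close to call.

Subtracting the carbamoyl member's reaction energy from the 2-pyridyl member's gives the energy of a formal exchange: the 2-pyridyl member's reaction forwards, the carbamoyl member's backwards.

The step from the gas phase to the conductor-like model of acetonitrile changes the reaction energy of the carbamoyl member by +1.8 kcal/mol and that of the 2-pyridyl member by -0.1 kcal/mol; the difference was +2.7 kcal/mol and becomes +0.8 kcal/mol: a change of 1.9 kcal/mol.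

In this class, where 218 pairs of 172 reactions are counted, signs aside, the median is 0.3 kcal/mol for a reaction energy's shift and 0.3 kcal/mol for a difference's change, and 0.7 kcal/mol bounds the change in eight pairs out of ten; for the 157 pairs that can be ranked in the gas phase, the ranking in the conductor-like model of acetonitrile is the same in 147, reversed in none and too close to call in 10; this pair is part of that count.

Looking ahead to the next pair of this class, no correction is applied: the difference in the gas phase is taken over in the conductor-like model of acetonitrile, and eight times out of ten that misses by 0.7 kcal/mol or less; of the 157 ranked pairs the ranking survives in 147; here the difference is no steadier than a single reaction energy, whose median shift is 0.3 kcal/mol against 0.3 kcal/mol; what is measured is the change of medium, not the error of the continuum model.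

Carried over unchanged, this pair's difference would be off by 1.9 kcal/mol, outside the 0.7 kcal/mol allowed; and a ranking is possible in the gas phase (the carbamoyl member lower) but not in the conductor-like model of acetonitrile.

How often such an estimate holds was counted on some computed cases of the class; for further cases it may hold less often.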